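Student: How far does the barrier of this nitrite-to-nitro shift move when the level of theory is changed?

Tutor: Start with the bonds. In `C=[C:9]=[N:2][C:3](C)(O)[O:4][N:7]=[O:1]` one new bond is needed, N7-C9, which forms. One old bond, C3-O4, breaks. Read the reactant as drawn: C3 carries a methyl group, a hydroxyl group, the nitrogen N2 and the oxygen O4. O4 is tied to N7, and N7 bears the doubly bonded O1. On the other side, N2 is doubly bonded to C9, and C9 is doubly bonded to a terminal methylene carbon. In the product `C=[C:9]([N+:7](=[O:1])[O-:4])/[N:2]=[C:3](\C)O` the nitrogen N7 sits on C9 as part of a nitro group that holds both O1 and O4. C9-N2 drops to a single bond, while C3-N2 rises to a double bond. The atoms C9, N2, C3, O4 and N7 are the reacting atoms, and at the saddle point they form a ring of five atoms.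

Now to what you asked. The saddle point and the minima on both sides of it were optimised once, and every other level is then a single energy evaluation on those structures. Before any energy we need a convention: the level is B3LYP-D3(BJ)/def2-SVP in the gas phase and the energies are given in electronic energy, unless something else is named; a barrier is counted from the minimum at the reactant end of the path.

How high is the climb at the geometry's own level, and what do the other three levels make of it? For this saddle point, keeping the structures of the saddle point and of the minima on both sides as B3LYP-D3(BJ)/def2-SVP gave them, the barrier in electronic energy above the minimum at the reactant end of the path in the gas phase is 14.2 kcal/mol at B3LYP-D3(BJ)/def2-SVP, 15.0 kcal/mol at B3LYP/def2-SVP, 20.9 kcal/mol at M06-2X/def2-TZVP and 19.2 kcal/mol at ωB97M-V/def2-TZVP.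

The reaction energies deserve a look of their own. At the geometry's own level the calculation gives a reaction energy of -20.1 kcal/mol in electronic energy between the minima at the two ends of the path at B3LYP-D3(BJ)/def2-SVP in the gas phase. With the dispersion term left off it gives a reaction energy of -19.3 kcal/mol in electronic energy between the minima at the two ends of the path at B3LYP/def2-SVP//B3LYP-D3(BJ)/def2-SVP in the gas phase. The third level yields a reaction energy of -13.5 kcal/mol in electronic energy between the minima at the two ends of the path at M06-2X/def2-TZVP//B3LYP-D3(BJ)/def2-SVP in the gas phase. The fourth yields a reaction energy of -13.3 kcal/mol in electronic energy between the minima at the two ends of the path at ωB97M-V/def2-TZVP//B3LYP-D3(BJ)/def2-SVP in the gas phase.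

Which way, and by how much, does each change of level move the barrier? Take them in the same order. According to the calculation, going from B3LYP-D3(BJ)/def2-SVP to B3LYP/def2-SVP//B3LYP-D3(BJ)/def2-SVP, in electronic energy in the gas phase, moves the barrier, counted from the minimum at the reactant end of the path, by 0.8 kcal/mol, which counts as about the same. Next, going from B3LYP-D3(BJ)/def2-SVP to M06-2X/def2-TZVP//B3LYP-D3(BJ)/def2-SVP, in electronic energy in the gas phase, raises the barrier, counted from the minimum at the reactant end of the path, by 6.6 kcal/mol. Finally, going from B3LYP-D3(BJ)/def2-SVP to ωB97M-V/def2-TZVP//B3LYP-D3(BJ)/def2-SVP, in electronic energy in the gas phase, raises the barrier, counted from the minimum at the reactant end of the path, by 5.0 kcal/mol.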